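`[Au+:7]<-1(<-[P:1](C(C)(C)C)(C(C)(C)C)C)<-[C:5](#[C:3]1C)c1c([NH2:6])c(ccc1)Cn1cc(C(F)(F)F)ccc1=[O:4]`

A: The benzene ring, the methylene group on it and the pyridone ring with its trifluoromethyl group stand alike on both sides of this step. O4 also stays on its ring carbon.

B: Here is the whole step: `[Au+:7]<-1(<-[P:1](C(C)(C)C)(C(C)(C)C)C)<-[C:5](#[C:3]1C)c1c([NH2:6])c(ccc1)Cn1cc(C(F)(F)F)ccc1=[O:4]>>[Au:7](<-[P:1](C(C)(C)C)(C(C)(C)C)C)[C:5]1=[C:3]([NH2+:6]c2c(cccc12)Cn1cc(ccc1=[O:4])C(F)(F)F)C`

A: What happens here is the attack of an ortho heteroatom on an aryl alkyne bound to gold.

B: On the left, gold sits side-on on the alkyne C5-C3. C5 carries the benzene ring, and C3 carries a methyl group. In the starting complex Au7 bears di-tert-butylmethylphosphine. The ring carbon beside the one bearing C5 carries N6, with H6 and a second hydrogen on that nitrogen. The next ring carbon bears the methylene group, which leads to the pyridone nitrogen.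

A: Behind the geometries and energies stands a neural network potential named OrbMol v2. Which atoms move?

B: As the drawing has it, C3-N6 forms while Au7-C3 breaks. On the right, C5, C3, N6 and the neighbouring pair of benzene carbons make a five-membered ring. Gold sits on C5 alone, and N6 still carries H6. The whole is a cation with one charge, computed without a counterion.

A: The drawing gives no distances. How far apart are C3 and N6 at the saddle, and how far has gold gone from C3 by then?

B: C3-N6 goes from 2.38 Å in the transition state to 1.50 Å after the step. Au7-C3 passes from 2.30 Å through 2.66 Å in the transition state to 3.06 Å.

A: What happens at C5, the carbon that keeps gold?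

B: Au7-C5 moves from 2.30 Å before the step to 2.12 Å at the saddle and to 2.06 Å after the step. At the saddle point C5-C3 stands at 1.25 Å; it is 1.23 Å before the step and 1.34 Å after the step. The angle Au7-C5-C3 goes from 74° before the step to 101° in the transition structure and to 127° after the step. The angle P1-Au7-C5 moves from 175° in the transition structure to 180° after the step.

A: Does H6 on N6 stay near O4 on the pyridone ring?

B: Before the step H6···O4 is 1.9 Å, at the transition state 1.9 Å, after the step 1.6 Å.

A: What does the step cost?

B: OrbMol v2 aims to copy ωB97M-V/def2-TZVPD; a small network taught at this level on like steps corrected the electronic energies.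

A: Give me the climb, then.

B: The measure is gas-phase electronic energy, from the starting form, unless noted. The step demands a 15.7 kcal/mol barrier in electronic energy. The barrier belongs to one starting conformer.

A: Where does it end?

B: The second minimum sits 12.8 kcal/mol below the first in electronic energy. Zero-point energy is left out of the electronic energies. The profile also carries 28.5 kcal/mol in electronic energy for the reverse step.

A: And in free energy?

B: The climb reads as a free energy barrier of 16.0 kcal/mol at 298 K and one atmosphere (low modes treated after Grimme). The thermal terms come from the uncorrected potential. In free energy at 298 K, the end minus the start is -8.3 kcal/mol.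

A: And the rest of the cycle?

B: The remaining steps of the cycle were left out.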